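`CC(C)[C:8]#[CH:6].Cl[B:3](Cl)[Cl:5]>>CC(C)/[C:8](=[CH:6]/[B:3](Cl)Cl)[Cl:5]`

`FC(F)(F)[C:8]#[CH:6].Cl[B:3](Cl)[Cl:5]>>FC(F)(F)/[C:8](=[CH:6]/[B:3](Cl)Cl)[Cl:5]`

One class holds both reactions shown: taken from left to right as drawn, either one is a haloboration of an alkyne, boron and the halogen adding to one side over four centres.

The isopropyl member and the trifluoromethyl member share one left-hand partner, boron trichloride, in which boron is B3 and one of the three chlorines is Cl5. They also share the terminal alkyne unit, where C6 carries a hydrogen and is triply bonded to C8. The other molecule on the left-hand side is an alkyne in each case: in the isopropyl member it bears an isopropyl group, in the trifluoromethyl member a trifluoromethyl group. Each right-hand side is one molecule, an alkene with B3 and its two remaining chlorines on C6 and with Cl5 on C8. The right-hand side has two bonds that the left-hand side lacks, C6-B3 and C8-Cl5. The B3-Cl5 bond is gone. C6-C8 is drawn triple on the left-hand side and double on the right-hand side. The one group changed from member to member is the substituent on C8, isopropyl in one and trifluoromethyl in the other. On both sides of each reaction it is attached directly to C8, an atom whose bonds change, and it stands next to C6.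

Right-hand side less left-hand side, taken between the separate, relaxed molecules of the two sides: that is either member's reaction energy; reaction energies are ranked with their signs, the more negative being the lower, and not ranked at 1.0 kcal/mol or less apart; neither kind of energy has structures of its own: structures and harmonic frequencies are those of B3LYP-D3(BJ)/def2-SVP; the level B3LYP-D3(BJ)/def2-SVP and the gas phase are common to the four reaction energies; the conditions behind a free energy are an ideal gas at 1 atm for each molecule, and 298.15 K; where two molecules become one, the free motion of two is traded for vibration in one, and the entropy so lost puts the reaction energy in free energy above the electronic one. In electronic energy the reaction energy of the isopropyl member is -24.3 kcal/mol and that of the trifluoromethyl member -25.0 kcal/mol: too close to call, the difference being 0.7 kcal/mol. The isopropyl member has a reaction energy of -10.6 kcal/mol in free energy, the trifluoromethyl member one of -12.3 kcal/mol; the trifluoromethyl member's reaction energy is the lower of the two, by 1.7 kcal/mol. Subtracting the isopropyl member's reaction energy from the trifluoromethyl member's gives the energy of a formal exchange: the trifluoromethyl member's reaction forwards, the isopropyl member's backwards. On going from electronic energy to free energy the reaction energy of the isopropyl member shifts by +13.7 kcal/mol, the one of the trifluoromethyl member by +12.7 kcal/mol; with its sign, the difference is -0.7 kcal/mol before and -1.7 kcal/mol after the change, 1.0 kcal/mol apart. The count for this class covers 33 pairs built from 38 reactions: one reaction energy shifts by 13.7 kcal/mol and a pair's difference by 0.3 kcal/mol (median sizes); in eight pairs out of ten the difference changes by 0.9 kcal/mol at most; of 23 pairs with a lower member in electronic energy, that member is still the lower in free energy in 22, the other one in none, and the call is too close in 1; this pair is one of the pairs counted for the class. For one more pair from the class, take the difference in free energy to be its value in electronic energy: within 0.9 kcal/mol of that value eight times out of ten; in 22 of the 23 ranked pairs the lower member stays the same; for a single reaction energy the median shift is 13.7 kcal/mol: at least twice a difference's 0.3 kcal/mol; what is measured is the change of the kind of energy, not the error of the harmonic treatment. For this pair the rule is off by 1.0 kcal/mol, a miss outside the 0.9 kcal/mol that covers eight pairs in ten; the call is too close in electronic energy; in free energy the lower reaction energy belongs to the trifluoromethyl member.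

How often such an estimate holds was counted on some computed cases of the class; for further cases it may hold less often.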